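At what point of its path does the saddle point of the step `C[C@H:5](c1ncco1)[OH:1].C1CC[C:8](=[O:4])C1>>C[C:5](c1ncco1)=[O:1].C1CC[CH:8]([OH:4])C1` lie, and where does that place it among the steps of its class?

The bonds to be made are H5-C8 and H1-O4, and the bonds to be broken are H5-C5 and O1-H1. Alongside these four, C5-O1 rises to a double bond and C8-O4 drops to a single bond. The alcohol is `C[C@@H](O)c1ncco1` and the carbonyl compound is cyclopentanone, `O=C1CCCC1`; the products are the ketone `CC(=O)c1ncco1` and cyclopentanol, `OC1CCCC1`. As drawn, from left to right, this step is an uncatalysed transfer of two hydrogens from an alcohol to a carbonyl group.

In this one step, H5 travels from C5 to C8 and H1 travels from O1 to O4. The carbon that carries the hydroxyl group on the left thus ends as a carbonyl carbon, and the carbonyl carbon on the left ends carrying a hydroxyl group.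

In the alcohol, C5 carries four different groups: a methyl group, H5, the hydroxyl group made of O1 and H1, and an oxazole ring. It is a stereocentre, drawn with a defined configuration. The oxazole ring has five atoms, namely one nitrogen, one oxygen and three carbons, and it is joined to C5 through the ring carbon that stands between its nitrogen and its oxygen. The ring is drawn the same on both sides of the reaction. In the ketone product, C5 carries the methyl group, the oxazole ring and O1, so the stereocentre is gone.

In cyclopentanone, C8 is a member of a five-membered ring of carbons. It carries O4 and stands between two methylene groups of that ring, and it bears no hydrogen. In cyclopentanol, C8 carries the former H5 and the hydroxyl group made of O4 and the former H1, and the same two methylene groups stand next to it. The ring keeps its five carbons, and the other four are all methylene groups.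

H5 leaves one carbon and arrives at another, and H1 leaves one oxygen and arrives at another.

How far a bond has come means the share that it has made of its change in Wiberg bond order between the path's two ends; energies are electronic, at B3LYP-D3(BJ)/def2-SVP, in the gas phase, counted from the complex of the two partners. 34.2 kcal/mol up to the saddle point, +6.3 kcal/mol from end to end of the path. The saddle point has H5-C8 at 1.34 Å (bond order 0.45), H1-O4 at 1.18 Å (bond order 0.45), H5-C5 at 1.34 Å (bond order 0.45) and O1-H1 at 1.20 Å (bond order 0.43). There the four forming and breaking bonds have come 49% of their way on the mean; in its class, 40 steps computed alike, the median is 51% and eight of ten lie between 47% and 54%: this step lies inside that span. Cut in two at their median reaction energy, +5.8 kcal/mol, these steps part so: the less uphill half has its saddle points at a median of 50%, the other half at 53%: in this class the bonds have come less far at the saddle points of the less uphill steps; this step is of the more uphill half. Taken class by class, 116 classes computed alike: the classes' saddle points lie at a median of 27% in the third with the most downhill median reaction energies (-107.7 kcal/mol to -31.9 kcal/mol), 40% in the middle third, 51% in the third at the uphill end (-6.0 kcal/mol to +37.8 kcal/mol); this step's class, at +5.8 kcal/mol, belongs to the last third; for related steps textbooks know this direction, the more downhill the earlier the saddle point, as the Hammond postulate. Eight of ten or more of the steps of this step's class keep within 4 points of its median; allow for as much on a next step of the class; less far the less uphill that next step is.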